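`C[C@@H:6](c1ccc([N+](=O)[O-])cc1)[CH2:3][O:1][CH:8]=[O:2]>>C[C:6](c1ccc([N+](=O)[O-])cc1)=[CH2:3].[O:1]=[CH:8][OH:2]`

`COC[C@@H:6](C)[CH2:3][O:1][CH:8]=[O:2]>>COC[C:6](C)=[CH2:3].[O:1]=[CH:8][OH:2]`

The two reactions drawn here belong to one class: read from left to right, each is an ester pyrolysis (syn elimination of an acid from a carboxylic or carbonic ester).

Both reactions share the same working end, a formate ester. C3 is a methylene carbon bonded to O1, O1 is joined to the formyl carbon C8, and C8 carries the carbonyl oxygen O2. Next to C3 stands C6, which holds H6, a methyl group and the group that varies. In each reaction the H6-O2 bond forms, and the H6-C6 and C3-O1 bonds break. C6-C3 rises to a double bond, O1-C8 rises to a double bond, and C8-O2 drops to a single bond. The reacting atoms H6, O2, C8, O1, C3 and C6 form a ring of six atoms at the transition state.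

The one group that is changed stands directly on C6, an atom that loses its bond to H6. In the 4-nitrophenyl member, that group is a benzene ring joined to C6 through a ring carbon, with the nitro group in the para position. In the methoxymethyl member, it is a methylene carbon joined to C6 and bearing a methoxy group. Each reaction gives formic acid, in which O1 is the carbonyl oxygen and O2 carries the former H6. The other product is an alkene with C3 as its terminal methylene. On C6, the alkene from the 4-nitrophenyl member holds a methyl group and the 4-nitrophenyl group, and the alkene from the methoxymethyl member holds a methyl group and the methoxymethyl group.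

Electronic energy and the gas phase apply to every barrier here; at 1.0 kcal/mol or less a gap counts as too close to call; the two barriers have the same kind of zero: the reactant at its lowest located minimum; both levels use one set of geometries, optimised at B3LYP-D3(BJ)/def2-SVP.

At B3LYP-D3(BJ)/def2-SVP, the 4-nitrophenyl member has a barrier of 45.9 kcal/mol and the methoxymethyl member one of 50.4 kcal/mol, a gap of 4.5 kcal/mol with the 4-nitrophenyl member as the lower.

At ωB97M-V/def2-TZVP one finds a barrier of 51.0 kcal/mol for the 4-nitrophenyl member and of 53.9 kcal/mol for the methoxymethyl member; the 4-nitrophenyl member's is the lower by 2.9 kcal/mol.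

The barriers move by +5.1 kcal/mol for the 4-nitrophenyl member and by +3.5 kcal/mol for the methoxymethyl member between B3LYP-D3(BJ)/def2-SVP and ωB97M-V/def2-TZVP; the gap, the methoxymethyl member's barrier less the 4-nitrophenyl member's, goes from +4.5 kcal/mol to +2.9 kcal/mol: a move of 1.6 kcal/mol.

Among 202 counted pairs that 216 reactions of the class form, the sizes of the moves have these medians: 5.0 kcal/mol for a barrier, 0.6 kcal/mol for a gap; for eight of ten gaps the move is 1.2 kcal/mol or less; 144 of the pairs have a gap that is called at B3LYP-D3(BJ)/def2-SVP: at ωB97M-V/def2-TZVP the order is kept in 130 of these, turned round in none and too close to call in 14; the class's count takes in this pair too.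

Should a further pair of this class come up, what the gap is at B3LYP-D3(BJ)/def2-SVP serves as the estimate at ωB97M-V/def2-TZVP, and eight of ten stay within 1.2 kcal/mol of that; against a gap's 0.6 kcal/mol, a barrier's own median move is 5.0 kcal/mol: twice as much or more; these numbers leave aside how near either level comes to the truth.

For this pair the gap's move is 1.6 kcal/mol: beyond the 1.2 kcal/mol that covers eight cases of ten; the order of the two holds, with the 4-nitrophenyl member the lower at B3LYP-D3(BJ)/def2-SVP as at ωB97M-V/def2-TZVP.

How often such an estimate holds was counted on some computed cases of the class; for further cases it may hold less often.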